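`CC(C)c1ccc(-[c:2]2[n:6][s:8][c:3](=O)[o:1]2)o1`

Let us start at the board with what is drawn. The heterocycle is a five-membered ring. C2 carries a furan ring, and that furan carries an isopropyl group on the carbon next to its own oxygen, on the side away from C2. C3 carries the carbonyl oxygen and stands between S8 and O1, while N6 stands between C2 and S8. We write the whole step out: `CC(C)c1ccc(-[c:2]2[n:6][s:8][c:3](=O)[o:1]2)o1>>CC(C)c1ccc([C:2]#[N+:6][S-:8])o1.O=[C:3]=[O:1]`.

As drawn, from left to right, this step is a loss of carbon dioxide from a 1,3,4-oxathiazol-2-one to a nitrile sulfide.

Reading across the arrow, we see that C2-O1 breaks and S8-C3 breaks. In the drawn product, C2 is joined to N6 by a triple bond, N6 carries a formal positive charge and S8 a formal negative one.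

What would one expect from these structures alone? The forecaster reasoned that S8-C3 would be soft and cheap to stretch, with S8 taking up the negative charge. The forecaster expected C2-O1 to lag, because C2 would have to build triple-bond character toward N6. So S8-C3 should lengthen first, and C2-O1 should follow in the same motion. The forecaster pictured a single transition state, with no intermediate on the way. The forecaster argued that the ring would go only once both bonds had stretched, and it thought a step close to thermoneutral would put the transition state near the middle of the path. The forecaster thought the furan ring should lower the barrier somewhat through conjugation with the developing nitrile. Then the forecaster guessed a figure for the barrier of this step.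

Now to the calculation, and one convention goes on the board: the level is B3LYP-D3(BJ)/def2-SVP in the gas phase and the energies are given in electronic energy, unless something else is named; a barrier is counted from the minimum at the reactant end of the path. For the bonds, the charges are IAO charges and the bond orders are of Wiberg's kind, in the IAO basis.

Our eyes go to C2-O1 and S8-C3. 4% into the stretch of the path in which the bonds change, the electronic energy at B3LYP-D3(BJ)/def2-SVP in the gas phase stands at 9.5 kcal/mol above the minimum at the reactant end of the path; C2-O1 is 1.48 Å long (bond order 0.93), S8-C3 is 1.86 Å long (0.96).

Where does the transition state lie? The transition state lies at 48% of the stretch of the path in which the bonds change. The blind forecast that the transition state would be central does not hold: the two breaking bonds have made 61% of their change in bond order at the transition state, on average: by that measure (under 40% early, over 60% late) it is late; where it lies on the way, in per cent of the stretch, is another measure.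

How high is the climb? We read a barrier of 42.2 kcal/mol in electronic energy above the minimum at the reactant end of the path at ωB97M-V/def2-TZVP//B3LYP-D3(BJ)/def2-SVP in the gas phase. Beside it stands a barrier of 34.7 kcal/mol in electronic energy above the minimum at the reactant end of the path at B3LYP-D3(BJ)/def2-SVP in the gas phase. The blind forecast of 32.0 kcal/mol for the barrier in electronic energy above the minimum at the reactant end of the path at B3LYP-D3(BJ)/def2-SVP in the gas phase lies 2.7 kcal/mol under the calculated value.

Do C2-O1 and S8-C3 change together or one after the other? The blind forecast that S8-C3 would change before C2-O1 along the path does not hold: along the path S8-C3 lags behind C2-O1. C2-O1 reaches half of its change at 32% of the stretch of the path in which the bonds change, and S8-C3 reaches half of its change at 50% of that stretch.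

And the shape of the whole profile? The blind forecast that the path would run in one stage holds: the path runs in one stage.

We turn back to the same two bonds, C2-O1 and S8-C3, on the far side of the top. 74% into the stretch of the path in which the bonds change, the electronic energy at B3LYP-D3(BJ)/def2-SVP in the gas phase stands at 28.1 kcal/mol above the minimum at the reactant end of the path; C2-O1 is 2.30 Å long (bond order 0.06), S8-C3 is 2.43 Å long (0.26).

At 74% of that stretch the path is not yet at its end: the energy there lies 20.4 kcal/mol above the minimum at the product end of the path. The calculation closes on a reaction energy in electronic energy between the minima at the two ends of the path at B3LYP-D3(BJ)/def2-SVP in the gas phase that comes to 7.7 kcal/mol. At this level, and between these minima, the step lies further uphill than the forecaster's guess of close to thermoneutral. With the geometries unchanged, a better level, ωB97M-V/def2-TZVP, gives this step a reaction energy of +17.5 kcal/mol.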